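Let us put the step on the board and read it slowly: `C[C:1](C)(/[CH:8]=[CH:5]/c1cc(F)cc(F)c1)[O:9][C:3]#[N:4]>>C[C:1](C)=[CH:8][C@H:5](c1cc(F)cc(F)c1)[N:4]=[C:3]=[O:9]`.

On the left, C1 carries two methyl groups, O9 and the carbon C8. O9 in turn carries the cyano group, with C3 triple-bonded to N4. C8 is double-bonded to C5, and C5 carries one hydrogen and a phenyl ring with two fluorine atoms on it. On the right, C1 keeps its two methyl groups but has lost O9. C5 now holds N4, the hydrogen and the same ring, and N4, C3 and O9 stand in one chain of double bonds.

Reading across the arrow, N4-C5 forms and O9-C1 breaks. C3-O9 rises to a double bond, and C1-C8 rises to a double bond. C8-C5 drops to a single bond, and N4-C3 is drawn triple on the left and double on the right. As drawn, from left to right, this step is a [3,3]-sigmatropic rearrangement of an allylic cyanate or thiocyanate to an isocyanate or isothiocyanate.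

In the calculation, the reacting atoms at the saddle point form a ring of six atoms: C1, O9, C3, N4, C5 and C8. The saddle point and the minima on both sides are optimised at B3LYP-D3(BJ)/def2-SVP, and each other level is a single point on those geometries. Three things stay open. How high does this saddle point stand above the reactant at each level? How far does that number differ from one level to the next? And what reaction energy belongs to each level?

One convention for what comes: unless something else is named, barriers are counted from the reactant at its lowest located minimum and given in electronic energy, in the gas phase, at B3LYP-D3(BJ)/def2-SVP.

We write the shifts up ahead of the barriers, each one counted from the geometry's own level. The column for B3LYP/6-31G(d) comes first: from B3LYP-D3(BJ)/def2-SVP to B3LYP/6-31G(d)//B3LYP-D3(BJ)/def2-SVP the barrier, counted from the reactant at its lowest located minimum, rises by 1.7 kcal/mol; both barriers are in electronic energy in the gas phase. Next on the board stands PBE0-D3(BJ)/def2-SVP: from B3LYP-D3(BJ)/def2-SVP to PBE0-D3(BJ)/def2-SVP//B3LYP-D3(BJ)/def2-SVP the barrier, counted from the reactant at its lowest located minimum, rises by 3.6 kcal/mol; both barriers are in electronic energy in the gas phase. The third column belongs to ωB97M-V/def2-TZVP: from B3LYP-D3(BJ)/def2-SVP to ωB97M-V/def2-TZVP//B3LYP-D3(BJ)/def2-SVP the barrier, counted from the reactant at its lowest located minimum, rises by 6.2 kcal/mol; both barriers are in electronic energy in the gas phase.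

Now the barriers themselves, in the same order of levels. Our starting entry for this step is a barrier that comes to 9.5 kcal/mol above the reactant at its lowest located minimum, in electronic energy at B3LYP-D3(BJ)/def2-SVP in the gas phase. Beside it we write a barrier that comes to 11.2 kcal/mol above the reactant at its lowest located minimum, in electronic energy at B3LYP/6-31G(d)//B3LYP-D3(BJ)/def2-SVP in the gas phase. The next entry is a barrier that comes to 13.1 kcal/mol above the reactant at its lowest located minimum, in electronic energy at PBE0-D3(BJ)/def2-SVP//B3LYP-D3(BJ)/def2-SVP in the gas phase. The row closes with a barrier that comes to 15.7 kcal/mol above the reactant at its lowest located minimum, in electronic energy at ωB97M-V/def2-TZVP//B3LYP-D3(BJ)/def2-SVP in the gas phase.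

That leaves the product end of the path, taken level by level in the same order. Our starting entry there is a reaction energy that comes to -24.9 kcal/mol between the reactant and the product, each at its lowest located minimum, in electronic energy at B3LYP-D3(BJ)/def2-SVP in the gas phase. Beside it stands a reaction energy that comes to -22.0 kcal/mol between the reactant and the product, each at its lowest located minimum, in electronic energy at B3LYP/6-31G(d)//B3LYP-D3(BJ)/def2-SVP in the gas phase. Then comes a reaction energy that comes to -27.7 kcal/mol between the reactant and the product, each at its lowest located minimum, in electronic energy at PBE0-D3(BJ)/def2-SVP//B3LYP-D3(BJ)/def2-SVP in the gas phase. The row closes with a reaction energy that comes to -21.2 kcal/mol between the reactant and the product, each at its lowest located minimum, in electronic energy at ωB97M-V/def2-TZVP//B3LYP-D3(BJ)/def2-SVP in the gas phase.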